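`N[C:6](N)=[N:9]O.C[C:3](N)=[O:5]`

Four atoms do all the work in this step: C3, O5, C6 and N9, which at the saddle point form a ring of four reacting atoms. The starting materials are `N[C:6](N)=[N:9]O` and `C[C:3](N)=[O:5]`. In the amide, C3 carries a methyl group and an amino group and is doubly bonded to O5. In its partner, C6 carries two amino groups and is doubly bonded to N9, and N9 bears a hydroxyl group. The two double bonds meet across each other. C3-N9 forms and O5-C6 forms. C3-O5 drops to a single bond, and C6-N9 drops to a single bond. What comes out is `C[C@:3]1(N)[O:5][C:6](N)(N)[N:9]1O`, a saturated heterocycle in which every ring bond is drawn single and C3 has become a stereocentre.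

As a bench chemist I want one thing from a paper that shows me such a step: how high is the hill? A barrier always belongs to some level of theory. The structures here, saddle point and minima alike, were optimised at B3LYP-D3(BJ)/def2-SVP, and the other levels were then applied to those same structures. How much does the answer depend on which level is quoted? Which way does each change of level push it?

The bookkeeping comes before any energy: barriers are counted from the separated molecules; unless something else is named they are given in electronic energy, in the gas phase, at B3LYP-D3(BJ)/def2-SVP.

The shifts come next, starting with the closest relative of the geometry's own level. In the calculation, going from B3LYP-D3(BJ)/def2-SVP to B3LYP/def2-SVP//B3LYP-D3(BJ)/def2-SVP, in electronic energy in the gas phase, raises the barrier, counted from the separated molecules, by 6.5 kcal/mol. Next in line, going from B3LYP-D3(BJ)/def2-SVP to M06-2X/def2-TZVP//B3LYP-D3(BJ)/def2-SVP, in electronic energy in the gas phase, raises the barrier, counted from the separated molecules, by 3.7 kcal/mol. For the remaining level, going from B3LYP-D3(BJ)/def2-SVP to ωB97M-V/def2-TZVP//B3LYP-D3(BJ)/def2-SVP, in electronic energy in the gas phase, raises the barrier, counted from the separated molecules, by 1.9 kcal/mol.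

Now the barriers themselves, in the same order. The starting point of the comparison is a 38.6 kcal/mol barrier in electronic energy above the separated molecules at B3LYP-D3(BJ)/def2-SVP in the gas phase. Its close relative gives a 45.0 kcal/mol barrier in electronic energy above the separated molecules at B3LYP/def2-SVP//B3LYP-D3(BJ)/def2-SVP in the gas phase. The third computed value is a 42.3 kcal/mol barrier in electronic energy above the separated molecules at M06-2X/def2-TZVP//B3LYP-D3(BJ)/def2-SVP in the gas phase. The series closes with a 40.5 kcal/mol barrier in electronic energy above the separated molecules at ωB97M-V/def2-TZVP//B3LYP-D3(BJ)/def2-SVP in the gas phase.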